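`C=[C:1]([C:9](N)=O)[CH2:6][O:8]O`

The question is how high the barrier of one rearranging fragmentation comes out at three levels of theory, and by how much these numbers differ.

C1 is an alkene carbon: it holds a terminal methylene through its double bond, the amide carbon C9 on one side and the methylene carbon C6 on the other. C6 carries the hydroperoxy group through O8. The step as drawn is `C=[C:1]([C:9](N)=O)[CH2:6][O:8]O>>C=[C:1]=[CH2:6].N[C:9](=O)[O:8]O`. Reading the two sides against each other, the C9-O8 bond forms, the C9-C1 bond breaks and the C6-O8 bond breaks. C6-C1 rises to a double bond, so the product on the carbon side is a chain of three carbons with two double bonds. The amide carbon has passed from C1 to O8, and the outer oxygen stays on O8 throughout. At the saddle point the reacting atoms C1, C6, O8 and C9 form a ring of four atoms.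

The saddle point and the minima on both sides were optimised at B3LYP-D3(BJ)/def2-SVP. The levels M06-2X/def2-TZVP and ωB97M-V/def2-TZVP are single points on those geometries. Three questions are open. What barrier does each level give? What reaction energy does each level give? By how much does each single point differ from the level of the optimisation?

Unless something else is named, an energy here is an electronic energy at B3LYP-D3(BJ)/def2-SVP in the gas phase, and a barrier is counted from the minimum at the reactant end of the path. The starting figure is a barrier of 79.9 kcal/mol in electronic energy above the minimum at the reactant end of the path at B3LYP-D3(BJ)/def2-SVP in the gas phase. The first single point gives a barrier of 85.0 kcal/mol in electronic energy above the minimum at the reactant end of the path at M06-2X/def2-TZVP//B3LYP-D3(BJ)/def2-SVP in the gas phase. The second single point gives a barrier of 82.8 kcal/mol in electronic energy above the minimum at the reactant end of the path at ωB97M-V/def2-TZVP//B3LYP-D3(BJ)/def2-SVP in the gas phase.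

The other end of the path comes next, with the allene and the amide-bearing peroxide as products. The starting figure here is a 22.1 kcal/mol reaction energy in electronic energy between the minima at the two ends of the path at B3LYP-D3(BJ)/def2-SVP in the gas phase. The first single point gives a 20.5 kcal/mol reaction energy in electronic energy between the minima at the two ends of the path at M06-2X/def2-TZVP//B3LYP-D3(BJ)/def2-SVP in the gas phase. The second single point gives a 20.6 kcal/mol reaction energy in electronic energy between the minima at the two ends of the path at ωB97M-V/def2-TZVP//B3LYP-D3(BJ)/def2-SVP in the gas phase.

That leaves the shifts of the barrier, taken in the same order. For the first single point, set against B3LYP-D3(BJ)/def2-SVP, M06-2X/def2-TZVP//B3LYP-D3(BJ)/def2-SVP raises the barrier, counted from the minimum at the reactant end of the path, by 5.0 kcal/mol, both in electronic energy in the gas phase. For the second, set against B3LYP-D3(BJ)/def2-SVP, ωB97M-V/def2-TZVP//B3LYP-D3(BJ)/def2-SVP raises the barrier, counted from the minimum at the reactant end of the path, by 2.8 kcal/mol, both in electronic energy in the gas phase.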